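Which bonds have to be made and broken in `CCC[C:2]#[N+:8][CH-:9][C:7](C)=[O:4]>>CCC[c:2]1[n:8][cH:9][c:7](C)[o:4]1`? As drawn, from left to right, this step is a ring closure of a C-acyl nitrile ylide to an oxazole. One bond has to be made, C2-O4, and no bond is drawn as broken outright. The reactant `CCC[C:2]#[N+:8][CH-:9][C:7](C)=[O:4]` is an open chain carrying two formal charges, a plus on N8 and a minus on C9, and the product `CCC[c:2]1[n:8][cH:9][c:7](C)[o:4]1` is a neutral five-membered ring containing one oxygen and one nitrogen. On the reactant side, O4 is doubly bonded to C7 and C2 is triply bonded to N8. In a drawing of the product with localised bonds, C7-O4 drops to a single bond, C9-C7 rises to a double bond, and C2-N8 stands as a double bond in place of the triple bond. The new bond C2-O4 joins the oxygen of the acetyl end to the carbon bearing the propyl group; C7 bears the methyl group and C9 one hydrogen. Throughout this class one molecule becomes another; each reaction energy is the difference between the reactant and the product, each at its lowest located minimum: what the product side has, less what the reactant side has; geometries, harmonic frequencies and energies are all computed at B3LYP-D3(BJ)/def2-SVP in the gas phase; 298.15 K, every species an ideal gas at 1 atm; the entropy term means minus the temperature times the entropy of the product side less that of the reactant side, so lost entropy shows as a plus. In electronic energy the reaction energy is -38.5 kcal/mol, in free energy -34.6 kcal/mol: this step's correction comes to +3.9 kcal/mol. Zero-point energy and thermal enthalpy give +1.5 kcal/mol of the correction, the entropy term +2.4 kcal/mol. Over all 17,607 computed steps in which one molecule becomes another, whatever their class, none larger than 26 non-hydrogen atoms, the middle one of the corrections is +0.1 kcal/mol; four in five stay between -1.6 kcal/mol and +3.1 kcal/mol; for any such step of a class not counted here the rule by the count of molecules lets the electronic reaction energy stand as the estimate; margin 3.0 kcal/mol. For the 54 steps counted in this class alone the correction has a median of +4.0 kcal/mol and spans +2.9 kcal/mol to +4.7 kcal/mol in four cases of five; the step told here stands inside that range. The reaction energy in free energy of a further step of this class is estimated as its electronic reaction energy plus 4.0 kcal/mol, the margin being 1.1 kcal/mol, and at least four in five of the counted corrections lie that near the median; both margins are on the correction between the two kinds of energy, neither on the level's own error. Here the rule by the count of molecules leaves -38.5 kcal/mol as it stands, and the calculation gives -34.6 kcal/mol: a gap of 3.9 kcal/mol, outside that rule's margin of 3.0 kcal/mol. With the class known, -38.5 kcal/mol plus 4.0 kcal/mol comes to -34.5 kcal/mol, which leaves 0.1 kcal/mol to the computed -34.6 kcal/mol, inside the class's margin of 1.1 kcal/mol; here the class's rule comes nearer. With the geometries unchanged, a better level, ωB97M-V/def2-TZVP, gives this step an electronic reaction energy of -47.2 kcal/mol.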